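In `CN(C)C(=O)C[CH2:1][C:2](=O)[N:3]=[N+:7]=[N-:6]>>CN(C)C(=O)C[CH2:1][N:3]=[C:2]=O.[N:7]#[N:6]`, the reacting atoms sit at one end of a chain: C2 is a carbonyl carbon bonded to the methylene carbon C1 and to N3, and C1 is bonded to a further methylene carbon that carries the carbonyl of the dimethylamide group. The step drawn here, read from left to right, is a Curtius rearrangement. The reactant `CN(C)C(=O)C[CH2:1][C:2](=O)[N:3]=[N+:7]=[N-:6]` is an acyl azide, in which N3, N7 and N6 form the azide group, with a formal positive charge on N7 and a formal negative charge on N6. The product side holds two separate molecules. One is the isocyanate `CN(C)C(=O)C[CH2:1][N:3]=[C:2]=O`, in which N3 is bonded to C1 and to C2, and C2 is doubly bonded to N3 and to its oxygen. The other is dinitrogen, `[N:7]#[N:6]`, built from N7 and N6, and neither product carries a formal charge. C1-N3 is the new bond on the product side. C1-C2 is gone, and N3-N7 is gone. C2-N3 rises to a double bond. N7-N6, drawn double in the reactant, is a triple bond in the product.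

All energies are electronic energies in the gas phase; the geometries come from B3LYP-D3(BJ)/def2-SVP and stay the same at both levels; each reaction energy is taken between the separate, relaxed molecules of the two sides. At B3LYP/def2-SVP this step's reaction energy is -45.0 kcal/mol; at B3LYP-D3(BJ)/def2-SVP it is -42.4 kcal/mol; the shift is +2.6 kcal/mol. Within the class, over 224 counted steps, the same change of level shifts the reaction energy by +3.2 kcal/mol in the median, by +2.4 kcal/mol to +3.8 kcal/mol in eight of ten; this step, one of those counted, lies inside that span. For a further step of this class, the reaction energy at B3LYP-D3(BJ)/def2-SVP is estimated as the one at B3LYP/def2-SVP plus 3.2 kcal/mol, with a margin of 0.8 kcal/mol, that span's farthest reach from its median; such a margin covers the move from one level to the other and says nothing of the error left at the second. For this step the rule yields -45.0 kcal/mol plus 3.2 kcal/mol, that is -41.8 kcal/mol; at B3LYP-D3(BJ)/def2-SVP the calculation gives -42.4 kcal/mol; 0.6 kcal/mol apart, inside the margin. On the same geometries the more reliable ωB97M-V/def2-TZVP gives this step a reaction energy of -51.5 kcal/mol.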